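`c1cc([C:6]#[C:7][CH2:5][O:4][CH:8]=[CH2:9])ccn1`

What can be trusted before any number arrives? Only the drawing. A pyridine ring sits on C6, one end of the triple bond C6-C7. The other end, C7, carries the methylene carbon C5, C5 carries O4, and O4 carries the vinyl group made of C8 and C9. The reaction as drawn is `c1cc([C:6]#[C:7][CH2:5][O:4][CH:8]=[CH2:9])ccn1>>c1cc([C:6]([CH2:9][CH:8]=[O:4])=[C:7]=[CH2:5])ccn1`. Which bonds have to change? C9-C6 forms and O4-C5 breaks, while C8-O4 and C5-C7 rise to double bonds, C6-C7 drops to a double bond and C9-C8 drops to a single bond. The reacting atoms form a ring of six atoms at the transition state. The step drawn here, read from left to right, is a propargyl Claisen-type [3,3]-sigmatropic rearrangement to an allene.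

What might one guess from this alone? The forecaster reasoned that the alkyne must bend out of linearity to reach C9. It thought the pyridine ring on C6 would help a little. For the energy of the whole step, the forecaster argued that a strong carbon-oxygen double bond should be a favourable gain. It expected the cumulated allene to cost a little. It expected conjugation with the pyridine ring to give a little back. The forecaster concluded that the step should be clearly exothermic.

Before any figure can be weighed, the convention has to be fixed: energies are given in electronic energy at ωB97M-V/def2-TZVP//B3LYP-D3(BJ)/def2-SVP in the gas phase, unless something else is named, and a barrier is counted from the reactant at its lowest located minimum. How high, then, is the saddle point? The calculation finds a barrier in electronic energy above the reactant at its lowest located minimum at ωB97M-V/def2-TZVP//B3LYP-D3(BJ)/def2-SVP in the gas phase that comes to 33.9 kcal/mol. The blind forecast of 28.0 kcal/mol for the barrier in electronic energy above the reactant at its lowest located minimum at ωB97M-V/def2-TZVP//B3LYP-D3(BJ)/def2-SVP in the gas phase was 5.9 kcal/mol too low.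

Is that the only number deserving the name? Zero-point energy brings a barrier in electronic energy with zero-point energy above the reactant at its lowest located minimum at ωB97M-V/def2-TZVP//B3LYP-D3(BJ)/def2-SVP in the gas phase that comes to 32.0 kcal/mol. Enthalpy offers a barrier in enthalpy above the reactant at its lowest located minimum at ωB97M-V/def2-TZVP//B3LYP-D3(BJ)/def2-SVP in the gas phase that comes to 31.7 kcal/mol. Free energy has a barrier in free energy (harmonic, 1 atm) above the reactant at its lowest located minimum at ωB97M-V/def2-TZVP//B3LYP-D3(BJ)/def2-SVP in the gas phase that comes to 33.3 kcal/mol. The treatment of low modes brings a barrier in free energy (low modes after Grimme, 1 atm) above the reactant at its lowest located minimum at ωB97M-V/def2-TZVP//B3LYP-D3(BJ)/def2-SVP in the gas phase that comes to 32.7 kcal/mol. The standard state of a free energy for a dissolved species is the agreed reference concentration at which that free energy is quoted. On the molar footing there stands a barrier in free energy (harmonic, 1 M) above the reactant at its lowest located minimum at ωB97M-V/def2-TZVP//B3LYP-D3(BJ)/def2-SVP in the gas phase that comes to 33.3 kcal/mol.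

What happens when the geometries stay and the method changes? The barrier in electronic energy above the reactant at its lowest located minimum in the gas phase, always with the saddle point and the minima on both sides as optimised at B3LYP-D3(BJ)/def2-SVP, comes to 29.5 kcal/mol at B3LYP-D3(BJ)/def2-SVP, 26.7 kcal/mol at B3LYP-D3(BJ)/6-31G(d), 34.2 kcal/mol at M06-2X/6-311+G(d,p), 31.5 kcal/mol at PBE0-D3(BJ)/def2-SVP and 33.9 kcal/mol at ωB97M-V/def2-TZVP.

Does a continuum medium move the climb? Going from the gas phase to the SMD (solvation model based on density) continuum model of acetonitrile at B3LYP-D3(BJ)/def2-SVP, in electronic energy, moves the barrier, counted from the reactant at its lowest located minimum, by 0.2 kcal/mol, which counts as about the same. Next, going from the gas phase to the SMD (solvation model based on density) continuum model of toluene at B3LYP-D3(BJ)/def2-SVP, in electronic energy, moves the barrier, counted from the reactant at its lowest located minimum, by 0.1 kcal/mol, which counts as about the same.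

Where does the step lead? The path ends with a reaction energy of -22.3 kcal/mol in electronic energy between the minima at the two ends of the path at ωB97M-V/def2-TZVP//B3LYP-D3(BJ)/def2-SVP in the gas phase. The calculation adds a reaction energy of -20.9 kcal/mol in electronic energy between the separate, relaxed molecules of the two sides at ωB97M-V/def2-TZVP//B3LYP-D3(BJ)/def2-SVP in the gas phase. The blind forecast of -18.0 kcal/mol for the reaction energy in electronic energy between the separate, relaxed molecules of the two sides at ωB97M-V/def2-TZVP//B3LYP-D3(BJ)/def2-SVP in the gas phase was 2.9 kcal/mol too high.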